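`O=C(C(F)(F)F)[C:5]1=[CH:3][C@H:6](c2ccccc2)[S:9](=O)(=O)[CH2:8]1`

Groups first, as the drawing has them: a phenyl ring sits on C6, a trifluoroacetyl group on C5, two oxygens on S9, and C8 is a methylene carbon, in the step `O=C(C(F)(F)F)[C:5]1=[CH:3][C@H:6](c2ccccc2)[S:9](=O)(=O)[CH2:8]1>>O=C(C(F)(F)F)[C:5](/[CH:3]=[CH:6]/c1ccccc1)=[CH2:8].O=[S:9]=O`.

The step drawn here, read from left to right, is a cheletropic loss of sulfur dioxide from a 3-sulfolene to a diene.

The reactant is a five-membered ring made of S9, C6, C3, C5 and C8. S9 is a sulfone sulfur, bonded to C6 and C8 as well as to its two oxygens. C3 and C5 share the double bond of the ring, and C3 carries one hydrogen. C6 carries one hydrogen beside its phenyl ring and is a stereocentre, drawn with a defined configuration. The carbonyl carbon of the trifluoroacetyl group is attached directly to C5.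

Two molecules stand on the product side. One is sulfur dioxide: S9 with its two oxygens and no bond to carbon. The other is an open-chain diene with a methylene end at C8, the ketone group on the inner carbon C5, and a phenyl ring at the far end on C6, which is no longer a stereocentre.

C6-S9 breaks, and C8-S9 breaks. No pair of atoms that stands apart in the reactant is bonded on the product side, so the step makes no new link between atoms. C6-C3 rises to a double bond, C5-C8 rises to a double bond, and C3-C5 drops to a single bond. The new C6-C3 double bond is drawn trans, with the phenyl ring and C5 on opposite sides.

Electronic energies in the gas phase are used throughout; one set of geometries, optimised at B3LYP-D3(BJ)/def2-SVP, serves both levels; each reaction energy is taken between the separate, relaxed molecules of the two sides. The reaction energy of this step is -1.8 kcal/mol at B3LYP/def2-SVP, 7.5 kcal/mol at B3LYP-D3(BJ)/def2-SVP: the reaction energy shifts by +9.3 kcal/mol; the two levels give the reaction energy opposite signs. Among the 493 steps counted for this class, the shift has its median at +7.6 kcal/mol; +6.3 kcal/mol to +10.1 kcal/mol holds eight of ten; among those counted, this step lies inside that span. On a further step of the class, the estimate of the reaction energy at B3LYP-D3(BJ)/def2-SVP is the value at B3LYP/def2-SVP plus 7.6 kcal/mol, usually to within 2.5 kcal/mol (how far the span above reaches from its median); such a margin covers the move from one level to the other and says nothing of the error left at the second. This step by the rule: -1.8 kcal/mol plus 7.6 kcal/mol comes to 5.8 kcal/mol; the calculation at B3LYP-D3(BJ)/def2-SVP has 7.5 kcal/mol, 1.7 kcal/mol away, inside the margin.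

How often such an estimate holds was counted on some computed cases of the class; for further cases it may hold less often.

This step's reaction energy is better taken from ωB97M-V/def2-TZVP, which on the same geometries gives +17.1 kcal/mol.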